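`[Pd:4]([Br:3])([CH2:1][CH2:6]c1c2ncn(/C=C3\CC3(CO)CO)c2nc(n1)N)<-[P:5](C1CCCCC1)(C1CCCCC1)c1ccccc1-c1c(cccc1OC)OC`

I begin at Pd4. Br3, P5 and C1 sit on it. C1 runs to C6, and C6 carries the purine ring. On a ring nitrogen of that purine hangs an alkylidene cyclopropane with its hydroxymethyl groups. Here is the step.

`[Pd:4]([Br:3])([CH2:1][CH2:6]c1c2ncn(/C=C3\CC3(CO)CO)c2nc(n1)N)<-[P:5](C1CCCCC1)(C1CCCCC1)c1ccccc1-c1c(cccc1OC)OC>>[PdH:4]<-1(<-[CH:6](c2nc(N)nc3c2ncn3/C=C2\CC2(CO)CO)=[CH2:1]1)([Br:3])<-[P:5](C1CCCCC1)(C1CCCCC1)c1c(-c2c(OC)cccc2OC)cccc1`

The step is the loss of a beta hydrogen from a palladium alkyl to the metal. In the starting complex Pd4 carries a dimethoxybiphenylyl dicyclohexylphosphine and bromide. The neural network potential OrbMol v2 produced both geometries and energies. At the start H6 and C6 are held by Pd4 in an agostic contact that is not drawn. In the drawing Pd4-H6 forms while C6-H6 breaks; C6 joins Pd4 as part of the bound alkene. Every group on Pd4 at the start stays on Pd4 at the end. The purine ring and the cyclopropane arm stay as drawn.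

Given the structures, the kind of step and a remark on the starting form, and no number, the forecaster reasoned that the agostic start had already paid the costly opening of a coordination site on Pd4. All that remained, it judged, was a short move of H6 within the arrangement of Pd4, C1, C6 and H6, and that looked cheap. It took the large phosphine to keep the metal at low coordination and the bromide to leave it electrophilic enough to draw on the bond. The electron-poor purine ring on C6 seemed to weaken C6-H6 a little and to stabilise the emerging alkene, which could also accept back-donation from the metal. Nothing left the metal, and a strong carbon-hydrogen bond and a palladium-carbon bond were being traded for a palladium-hydrogen bond and a held alkene. It therefore placed the crowded hydride slightly uphill, on a nearly flat surface near the product. It pictured a late saddle, with H6 almost fully on Pd4 and C6-H6 stretched well beyond its agostic length.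

Now I hold that forecast against the calculation. OrbMol v2 approximates ωB97M-V/def2-TZVPD; a small network trained at this level on like steps corrected the electronic energies. What does the climb cost? Energies are gas-phase electronic energy, measured from the first minimum. I read a climb of 2.0 kcal/mol to the saddle point. The barrier rests on a single initial conformer. The guess of 6.5 kcal/mol for the barrier turned out 4.5 kcal/mol too high. Where does the step end? The step ends 4.1 kcal/mol below its start. On the end minus the start the forecaster said 3.5 kcal/mol, which is 7.6 kcal/mol too high. One barrier of the step, forward or back, lies near the method's error. Electronic energies include no zero-point energy, and a hydrogen moves in this step.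

I follow H6 next. How far has it travelled at the transition state? In the first minimum C6-H6 is 1.21 Å, at the saddle point 1.62 Å. On C6-H6 in the transition state the forecaster said 1.45 Å, which is 0.17 Å too short. Pd4-H6 passes from 1.56 Å in the transition structure to 1.53 Å in the second minimum. For Pd4-H6 in the transition structure the guess stood at 1.62 Å, 0.06 Å too long.

Then I look at the carbons. In the first minimum Pd4-C6 is 2.31 Å, at the saddle point 2.25 Å. In the first minimum Pd4-C1 is 2.01 Å, at the transition state 2.13 Å, in the second minimum 2.33 Å. C1-C6 reads 1.40 Å at the transition state, against 1.48 Å in the first minimum and 1.36 Å in the second minimum.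

I finish with the other groups on the metal. At the transition state Pd4-P5 stands at 2.34 Å; it is 2.41 Å in the first minimum and 2.26 Å in the second minimum. Pd4-Br3 passes from 2.47 Å in the first minimum to 2.52 Å at the saddle point and to 2.57 Å in the second minimum. On Pd4, C1 lies opposite P5 at the start and the former H6 opposite Br3 at the end; forms with the ligands rearranged were not examined.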